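What is drawn in this adduct and its product, and which bonds change between them?

Start from the drawing: `C[N+:2]([B-:6](F)(F)[CH2:5][C:7](c1cccnc1)=[CH2:9])=[CH2:4]>>C[N:2]([B:6](F)F)[CH2:4][CH2:9][C:7](c1cccnc1)=[CH2:5]`.

The step drawn here, read from left to right, is a transfer of the allyl group from boron to the imine carbon within the adduct of an allylborane with an imine, over a ring of six, giving an aminoborane.

In the reactant, N2 carries a methyl group and a positive formal charge, and a double bond joins it to C4, the imine carbon, which is a methylene end. B6 is bonded to N2 and carries two fluorines, the allyl carbon C5 and a negative formal charge. C5 is a methylene attached to C7. C7 bears a pyridine ring, joined at the ring carbon meta to the ring nitrogen, and a double bond to the methylene end C9.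

Now read across to the product. The new bond is C9-C4, which joins the methylene end of the allyl group to the imine carbon. C5-B6 breaks. C9-C7 drops to a single bond, C7-C5 rises to a double bond, and N2-C4 drops to a single bond. At the saddle point the reacting atoms B6, N2, C4, C9, C7 and C5 form a ring of six, in a chair. The product is an open chain in which C4 and C9 are two methylenes linking N2 to C7, and C5 is the methylene end of the double bond at C7. B6 has three neighbours, N2 and the two fluorines, and neither B6 nor N2 carries a formal charge.

The level is B3LYP-D3(BJ)/def2-SVP throughout, and the kind of energy is electronic; as its zero a barrier has the reactant at its lowest located minimum; a solvent model enters by single points alone, on the geometries optimised in the gas phase. From the gas phase to a conductor-like polarizable continuum model of toluene this step's barrier goes from 4.2 kcal/mol to 5.2 kcal/mol: the change of medium shifts the barrier by +1.0 kcal/mol. Across the 81 steps counted in this class, the median of the shifts is +1.2 kcal/mol, and +0.5 kcal/mol to +1.8 kcal/mol is the span of eight in ten; this step belongs to those counted and lies within that span. With a further step of the class in view, the estimate of the barrier in the conductor-like model of toluene is the value in the gas phase plus 1.2 kcal/mol, plus or minus 0.7 kcal/mol, the farthest that the span runs from its median; that margin is on the change of medium alone; the margin of this class is larger than half of its median shift (0.7 kcal/mol against 1.2 kcal/mol): in eight of ten counted steps the barrier shifts the same way, by +0.5 kcal/mol at one end and +1.8 kcal/mol at the other. This step's barrier by the rule is 4.2 kcal/mol plus 1.2 kcal/mol, which is 5.4 kcal/mol; the barrier computed in the conductor-like model of toluene is 5.2 kcal/mol, a distance of 0.2 kcal/mol, inside the margin; without the 1.2 kcal/mol of the rule the gap is 1.0 kcal/mol.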